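How large is the correction between the two barriers quoted for a step like this one, and what margin do I keep when I meet a further step of its class?

Start from the drawing, with the labelled atoms in view: `C[C:3]#[N+:7][S-:5].COC(=O)[C:9](C1CC1)=[O:2]>>COC(=O)[C@:9]1(C2CC2)[C:3](C)=[N:7][S:5][O:2]1`. Two molecules stand on the left. In one, C3 carries a methyl group and is triply bonded to N7, which bears a positive charge; S5, the end atom beyond N7, bears a negative charge. In the other, C9 is doubly bonded to O2 and carries a cyclopropyl ring and a methyl ester group, whose own carbonyl carbon is bonded directly to C9.

The step drawn here, read from left to right, is a 1,3-dipolar cycloaddition of a nitrile sulfide to a carbonyl group.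

This way round is one of two ways in which these two partners could add; calculation alone does not settle which way such partners take in an experiment.

The chain C3, N7, S5 bonds at both its ends to the two atoms of the C9-O2 double bond. Two bonds form: C3-C9 joins carbon to carbon, and S5-O2 joins sulfur to oxygen. C9-O2 drops to a single bond, and C3-N7, triple on the left, is a double bond on the right. The formal charges on N7 and S5 are gone. The product has a new five-membered ring of C9, C3, N7, S5 and O2, in which C9 now bears four single bonds, to O2, C3, the cyclopropyl ring and the ester group, and S5 links N7 to O2.

In the steps of this class two molecules meet at the saddle point; either barrier is a height above the separated molecules; energies, harmonic frequencies and geometries are from B3LYP-D3(BJ)/def2-SVP, each gas ideal, 1 atm, 298.15 K. A Gibbs free energy of activation adds to the electronic barrier the changes in zero-point energy, thermal enthalpy and, times minus the temperature, entropy. This step shows 10.5 kcal/mol as electronic barrier and 24.3 kcal/mol in free energy, hence a correction of +13.8 kcal/mol. At the saddle point the two partners travel and tumble as one body; the free motion that is lost shows in the entropy term, +13.5 kcal/mol by itself. The class is counted over 52 steps: their median correction is +13.8 kcal/mol, and four in five of them fall between +12.3 kcal/mol and +15.1 kcal/mol; the step told here lies inside that range. For a further step of the class: its electronic barrier plus 13.8 kcal/mol, margin 1.5 kcal/mol: enough in at least four of five counted steps. Checked on this step itself: 24.3 kcal/mol from the rule, 24.3 kcal/mol from the calculation, a distance of 0.0 kcal/mol, inside the margin.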